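`C[Si](C)(C)[c:3]1o[cH:4][cH:6][cH:1]1.FC(F)[CH:8]=[O:5]`

Two ring carbons flank the oxygen of the furan. C3 carries the trimethylsilyl group, and C4 carries only hydrogen. Across from them stands the aldehyde, whose carbon C8 carries the difluoromethyl group and is double-bonded to O5.

What do these two molecules make? The step is drawn as `C[Si](C)(C)[c:3]1o[cH:4][cH:6][cH:1]1.FC(F)[CH:8]=[O:5]>>C[Si](C)(C)[C@:3]12O[C@H:4]([CH:6]=[CH:1]1)[C@H:8](C(F)F)[O:5]2`. The step drawn here, read from left to right, is a hetero-Diels-Alder reaction of a diene with a heterodienophile. C4-C8 and C3-O5 are the new bonds. C8-O5 drops to a single bond, C4-C6 and C1-C3 each drop to a single bond, and C6-C1 rises to a double bond. The transition state is endo, and its reacting atoms form a ring of six atoms.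

What should such a step cost? From the structures one would expect the furan ring to give up its delocalisation at a price, and that price should raise the barrier. The forecaster reasoned that a strong carbon-oxygen pi bond would be traded for a sigma bond. The difluoromethyl group should make the aldehyde a better acceptor toward the furan. The silyl group should raise the occupied pi orbital of the furan. The forecaster judged the barrier by balancing these effects. The forecaster concluded that the step would run downhill in electronic energy. It reasoned that the two losses would largely offset the gain of two sigma bonds.

How high is the climb? Unless the sentence names something else, read every energy as electronic energy at ωB97M-V/def2-TZVP on geometries from B3LYP-D3(BJ)/def2-SVP in the gas phase and every barrier as measured from the separated molecules. The calculation finds a barrier of 15.1 kcal/mol in electronic energy above the separated molecules at ωB97M-V/def2-TZVP//B3LYP-D3(BJ)/def2-SVP in the gas phase. The blind forecast of 26.0 kcal/mol for the barrier in electronic energy above the separated molecules at ωB97M-V/def2-TZVP//B3LYP-D3(BJ)/def2-SVP in the gas phase came out 10.9 kcal/mol too high.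

Does that figure depend on the kind of energy? Zero-point energy comes next, and the step has a barrier of 16.9 kcal/mol in electronic energy with zero-point energy above the separated molecules at ωB97M-V/def2-TZVP//B3LYP-D3(BJ)/def2-SVP in the gas phase. Enthalpy gives a barrier of 16.0 kcal/mol in enthalpy above the separated molecules at ωB97M-V/def2-TZVP//B3LYP-D3(BJ)/def2-SVP in the gas phase. The harmonic treatment of free energy gives a barrier of 31.3 kcal/mol in free energy (harmonic, 1 atm) above the separated molecules at ωB97M-V/def2-TZVP//B3LYP-D3(BJ)/def2-SVP in the gas phase.

The treatment of low modes after Grimme gives each vibration an entropy between that of a harmonic oscillator and that of a free rotor, the softer the vibration the closer to the rotor, while zero-point energy and enthalpy stay harmonic. With this treatment the step has a barrier of 31.5 kcal/mol in free energy (low modes after Grimme, 1 atm) above the separated molecules at ωB97M-V/def2-TZVP//B3LYP-D3(BJ)/def2-SVP in the gas phase. The standard state is the remaining choice: the harmonic treatment then gives a barrier of 29.4 kcal/mol in free energy (harmonic, 1 M) above the separated molecules at ωB97M-V/def2-TZVP//B3LYP-D3(BJ)/def2-SVP in the gas phase, and the Grimme treatment gives a barrier of 29.6 kcal/mol in free energy (low modes after Grimme, 1 M) above the separated molecules at ωB97M-V/def2-TZVP//B3LYP-D3(BJ)/def2-SVP in the gas phase.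

From where does the count start? The two partners also form a complex, and from that zero the calculation has a barrier of 20.4 kcal/mol in electronic energy above the complex of the two partners at ωB97M-V/def2-TZVP//B3LYP-D3(BJ)/def2-SVP in the gas phase. The same zero in harmonic free energy gives a barrier of 24.3 kcal/mol in free energy (harmonic, 1 atm) above the complex of the two partners at ωB97M-V/def2-TZVP//B3LYP-D3(BJ)/def2-SVP in the gas phase.

Where does the step lead?

The step has a reaction energy of -0.7 kcal/mol in electronic energy between the separate, relaxed molecules of the two sides at ωB97M-V/def2-TZVP//B3LYP-D3(BJ)/def2-SVP in the gas phase. The blind forecast of -8.0 kcal/mol for the reaction energy in electronic energy between the separate, relaxed molecules of the two sides at ωB97M-V/def2-TZVP//B3LYP-D3(BJ)/def2-SVP in the gas phase came out 7.3 kcal/mol too low. The path has a reaction energy of 4.6 kcal/mol in electronic energy between the minima at the two ends of the path at ωB97M-V/def2-TZVP//B3LYP-D3(BJ)/def2-SVP in the gas phase. The geometry level gives a reaction energy of 11.1 kcal/mol in electronic energy between the minima at the two ends of the path at B3LYP-D3(BJ)/def2-SVP in the gas phase.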